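What sits on the atoms that react? The step as drawn is `COC(=O)[C:2]1=[C:6](c2ccc(C#N)cc2)[CH2:9][O:8][C:3](=O)[CH2:1]1>>COC(=O)[C:2]([C:6](c1ccc(C#N)cc1)=[CH2:9])=[CH2:1].O=[C:3]=[O:8]`. The drawn ring has six atoms. C2 carries the methyl ester group, and C6 carries an aryl ring with a cyano group in the para position. C1 and C9 are the two methylene carbons of the ring. C3 is the ring's carbonyl carbon, and it is bonded to the ring oxygen O8.

What has to change? C1-C3 breaks and C9-O8 breaks. C1-C2 rises to a double bond, C6-C9 rises to a double bond and O8-C3 rises to a double bond. C2-C6 drops to a single bond. The step drawn here, read from left to right, is a retro-hetero-Diels-Alder loss of carbon dioxide from a 3,6-dihydro-2-pyranone to a diene.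

The saddle point and the minima on both sides were optimised at B3LYP-D3(BJ)/def2-SVP, and every other level here is a single point on those geometries. A careful reader has three questions. How high is the barrier? What do the other levels give on these structures? How far does each of them stand from the level of the geometries?

Energies are given in electronic energy at B3LYP-D3(BJ)/def2-SVP in the gas phase, unless something else is named, and a barrier is counted from the reactant at its lowest located minimum. The step faces a barrier in electronic energy above the reactant at its lowest located minimum at B3LYP-D3(BJ)/def2-SVP in the gas phase that comes to 43.4 kcal/mol. What does a single point make of the same structures? The calculation arrives at a barrier in electronic energy above the reactant at its lowest located minimum at M06-2X/6-311+G(d,p)//B3LYP-D3(BJ)/def2-SVP in the gas phase that comes to 49.7 kcal/mol. Another basis set brings a barrier in electronic energy above the reactant at its lowest located minimum at M06-2X/def2-TZVP//B3LYP-D3(BJ)/def2-SVP in the gas phase that comes to 50.5 kcal/mol. A different functional yields a barrier in electronic energy above the reactant at its lowest located minimum at ωB97X-D/def2-SVP//B3LYP-D3(BJ)/def2-SVP in the gas phase that comes to 51.3 kcal/mol. Its partner with the other basis set shows a barrier in electronic energy above the reactant at its lowest located minimum at ωB97X-D/def2-TZVP//B3LYP-D3(BJ)/def2-SVP in the gas phase that comes to 48.5 kcal/mol.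

And the two ends of the step: what separates the ring from the diene and carbon dioxide? Here the starting figure is a reaction energy of 3.5 kcal/mol in electronic energy between the separate, relaxed molecules of the two sides at B3LYP-D3(BJ)/def2-SVP in the gas phase. The first pair of single points yields a reaction energy of 1.7 kcal/mol in electronic energy between the separate, relaxed molecules of the two sides at M06-2X/6-311+G(d,p)//B3LYP-D3(BJ)/def2-SVP in the gas phase and a reaction energy of 1.4 kcal/mol in electronic energy between the separate, relaxed molecules of the two sides at M06-2X/def2-TZVP//B3LYP-D3(BJ)/def2-SVP in the gas phase. The remaining pair yields a reaction energy of 6.6 kcal/mol in electronic energy between the separate, relaxed molecules of the two sides at ωB97X-D/def2-SVP//B3LYP-D3(BJ)/def2-SVP in the gas phase and a reaction energy of 0.4 kcal/mol in electronic energy between the separate, relaxed molecules of the two sides at ωB97X-D/def2-TZVP//B3LYP-D3(BJ)/def2-SVP in the gas phase.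

That leaves the third question, taken in the same order of levels. To begin, in electronic energy in the gas phase, the change from B3LYP-D3(BJ)/def2-SVP to M06-2X/6-311+G(d,p)//B3LYP-D3(BJ)/def2-SVP raises the barrier, counted from the reactant at its lowest located minimum, by 6.2 kcal/mol. With the other basis set, in electronic energy in the gas phase, the change from B3LYP-D3(BJ)/def2-SVP to M06-2X/def2-TZVP//B3LYP-D3(BJ)/def2-SVP raises the barrier, counted from the reactant at its lowest located minimum, by 7.1 kcal/mol. Turning to the different functional, in electronic energy in the gas phase, the change from B3LYP-D3(BJ)/def2-SVP to ωB97X-D/def2-SVP//B3LYP-D3(BJ)/def2-SVP raises the barrier, counted from the reactant at its lowest located minimum, by 7.8 kcal/mol. Finally, in electronic energy in the gas phase, the change from B3LYP-D3(BJ)/def2-SVP to ωB97X-D/def2-TZVP//B3LYP-D3(BJ)/def2-SVP raises the barrier, counted from the reactant at its lowest located minimum, by 5.0 kcal/mol.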